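Which groups sit on or next to the reacting atoms in `COC(=O)Oc1ccc[c:3]([O:7]/[C:6](C)=[N:5]/C)c1>>COC(=O)Oc1ccc[c:3]([N:5](C)[C:6](C)=[O:7])c1`? On the left, N5 bears a methyl group and is double-bonded to C6. C6 bears a second methyl group and is joined by a single bond to O7. O7 links C6 to C3, a carbon of a benzene ring. The two ring carbons next to C3 bear hydrogen. At the position meta to C3 stands a methyl carbonate group, joined to the ring through one of its oxygen atoms.

As drawn, from left to right, this step is a Chapman rearrangement.

What are the two molecules? The one on the left is an aryl imidate, with the ring on O7 and a methyl group on each of C6 and N5. The one on the right is an amide: C6 bears its methyl group, is double-bonded to O7 and is singly bonded to N5, and N5 carries three carbon substituents, namely its methyl group, C6 and the ring carbon C3. Neither molecule carries a formal charge. Both sides contain the same atoms, so the step is an isomerisation.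

Which bonds change? C3-N5 forms. C3-O7 breaks. O7-C6 rises to a double bond, and C6-N5 drops to a single bond.

How does each reacting atom stand on the two sides? C3 keeps its two ring neighbours and exchanges O7 for N5. C6 keeps its three neighbours: the methyl carbon, O7 and N5. N5 goes from two neighbours to three, and O7 goes from two neighbours to one. Read along the chain on the left, the reacting atoms run C3, O7, C6, N5; on the right they run C3, N5, C6, O7.

What stays as drawn? The chain O7, C6, N5 stays connected in that order in both molecules, and each of its methyl groups stays on its atom. The methyl carbonate group stands meta to C3 on both sides, with N5 on C3 in the place that O7 had.

How far a bond has come means the share that it has made of its change in Wiberg bond order between the path's two ends; energies are electronic, at B3LYP-D3(BJ)/def2-SVP, in the gas phase, counted from the minimum at the reactant end of the path. The barrier comes to 39.5 kcal/mol, the reaction energy to -19.6 kcal/mol. The saddle point has C3-N5 at 1.80 Å (bond order 0.52) and C3-O7 at 1.68 Å (bond order 0.59).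

On the mean the two forming and breaking bonds have come 45% of their way at the saddle point; the 111 steps of its class computed alike show a median of 46%, eight of ten between 45% and 47%: this step lies at the lower edge of that span, within a point of its end. Up to a reaction energy of -18.7 kcal/mol, their median, these steps make up the more downhill half, with saddle points at a median of 46%; the other half at 46%: within a point of each other: in this class the two halves do not part; this step is of the more downhill half. Three classes computed alike, in the order of their median reaction energies, each with that median and with the median of how far the bonds have come at its saddle points: a 1,3-dipolar cycloaddition of a sulfine (a thiocarbonyl oxide) to an alkene, 449 steps: -32.0 kcal/mol, 37%; this step's class, 111 steps: -18.7 kcal/mol, 46%; an azide-tetrazole ring closure, 383 steps: +0.9 kcal/mol, 36%. Eight of ten or more of the steps of this step's class keep within one point of its median; allow for as much on a next step of the class. At the more reliable ωB97M-V/def2-TZVP the median reaction energy for the 1,3-dipolar cycloaddition of a sulfine to an alkene would be about -28 kcal/mol in place of -32.0 kcal/mol. At ωB97M-V/def2-TZVP the median reaction energy for the azide-tetrazole ring closure would be about -5 kcal/mol in place of +0.9 kcal/mol, so over half of the steps counted for it are downhill, not uphill.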